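When `C#CC` meets `C[Si](C)(C)CSO`, which alkyne carbon takes the sulfur, and what does the calculation say about the two ways of getting there?

That is a good question to take slowly, and the place to begin is the fork. Both paths start from the same two molecules, here with labels on the reacting atoms: `C[C:2]#[CH:3]` and `C[Si](C)(C)C[S:1][OH:9]`. In the alkyne, C2 carries the methyl group and C3 carries the terminal hydrogen. In the partner, S1 is bonded to O9, O9 carries H9, and S1 also carries a methylene group that leads on to the trimethylsilyl group. The methyl-bearing alkyne carbon is the more substituted one, and its neighbour is the less substituted one. Those two words give the paths their names, and the only thing that differs between them is which alkyne carbon receives which new partner.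

Take the path with sulfur at the less substituted carbon first. It is drawn as `C[C:2]#[CH:3].C[Si](C)(C)C[S:1][OH:9]>>C[Si](C)(C)C[S@@:1](/[CH:3]=[CH:2]/C)=[O:9]`. Read the drawing atom by atom: C3-S1 forms, C2-H9 forms and O9-H9 breaks, all in the same step. In this product, C3 carries S1 and its original hydrogen, while C2 carries the methyl group and the former H9.

Now the rival, with sulfur at the more substituted carbon, drawn as `C[C:2]#[CH:3].C[Si](C)(C)C[S:1][OH:9]>>C[Si](C)(C)C[S@:1]([C:2](C)=[CH2:3])=[O:9]`. The alkyne carbons swap their roles: C2-S1 forms, C3-H9 forms and O9-H9 breaks. In this product, C2 carries S1 and the methyl group, while C3 carries its original hydrogen and the former H9. On both paths, S1 stays bonded to O9, with that bond going from single to double, and the triple bond between the alkyne carbons becomes a double bond.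

Three questions are now open. How far has each path come at its transition state? What barrier does each path have? And where do the two transition states differ?

We need two conventions before answering. For bonding and charges, by bond order is meant the Wiberg bond order in the IAO basis, by charge the IAO charge, at B3LYP-D3(BJ)/def2-SVP. With that in hand, the position along each path is easy to state: the transition state is early in both paths.

Next come the heights, and here is the second convention: unless something else is named, barriers are counted from the separated molecules and given in electronic energy, in the gas phase, at ωB97M-V/def2-TZVP//B3LYP-D3(BJ)/def2-SVP. Set side by side in the calculation, going from the sulfur at more substituted carbon path to the sulfur at less substituted carbon path raises the barrier in electronic energy above the separated molecules at ωB97M-V/def2-TZVP//B3LYP-D3(BJ)/def2-SVP in the gas phase by 2.9 kcal/mol, from 12.9 kcal/mol to 15.8 kcal/mol. That gap carries the verdict: the sulfur at more substituted carbon path is favoured over the sulfur at less substituted carbon path, of the paths computed.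

What, then, sets the two transition states apart? Begin with what they share: the two paths are about the same in the mean share of their change in bond order that the three forming and breaking bonds have made, the charge on O9, the charge on H9 and the synchronicity, all at the transition state.

Where does the migrating hydrogen stand on each path? Look at the bond it leaves and the bond it makes: at the transition state of the sulfur at less substituted carbon path, O9-H9 and C2-H9 are about equally far along. The rival path has its own answer: O9-H9 and C3-H9 are about equally far along at the transition state of the sulfur at more substituted carbon path.

How is charge spread over the two alkyne carbons? The computed structures have a charge of -0.16 e on C2 at the transition state of the sulfur at less substituted carbon path and a charge of -0.22 e on C3. Beside them stand a charge of -0.36 e on C3 at the transition state of the sulfur at more substituted carbon path and a charge of 0.00 e on C2.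

And the sulfur, the atom that makes the new bond to carbon on both paths? Here, the charge on S1 at the transition state of the sulfur at more substituted carbon path, 0.59 e, is more negative than that at the transition state of the sulfur at less substituted carbon path, 0.62 e.

What about the two products, counted from the starting molecules? On that question, the reaction energy in electronic energy between the separate, relaxed molecules of the two sides at ωB97M-V/def2-TZVP//B3LYP-D3(BJ)/def2-SVP in the gas phase on the sulfur at more substituted carbon path, -31.4 kcal/mol, and that on the sulfur at less substituted carbon path, -30.9 kcal/mol, are about the same.

Last comes a second pair of barriers from the calculation, for you to hold beside the first: the barrier in electronic energy above the separated molecules at B3LYP-D3(BJ)/def2-SVP in the gas phase on the sulfur at less substituted carbon path, 9.6 kcal/mol, is higher than that on the sulfur at more substituted carbon path, 6.6 kcal/mol.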